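Trifluoromethyl, methyl and amide groups sit on or next to the reacting atoms of this reaction as drawn: `C[N-:1][N+:5]#[C:4]C(F)(F)F.CNC(=O)[CH:3]=[CH2:9]>>CNC(=O)[C@@H:3]1[N:1](C)[N:5]=[C:4](C(F)(F)F)[CH2:9]1`. The step drawn here, read from left to right, is a 1,3-dipolar cycloaddition of a nitrile imine to an alkene. In `C[N-:1][N+:5]#[C:4]C(F)(F)F` a chain of three reacting atoms runs from N1 through N5 to C4. N1 carries a methyl group and the formal negative charge. N5 carries the formal positive charge and no substituent. C4 carries the trifluoromethyl group and no hydrogen. N1 and N5 are joined by a single bond as drawn, N5 and C4 by a triple bond. In `[CH2:9]=[CH:3]C(=O)NC` the reacting atoms are the two carbons of the double bond. C3 carries one hydrogen and the carbonyl carbon of an amide group, whose nitrogen bears a methyl group and a hydrogen. C9 is the methylene end of the alkene, with two hydrogens and no other substituent. The labels pair the ends of the two molecules: C4 meets C9, and N1 meets C3. Two bonds form, C4-C9 and N1-C3, both between the two molecules. C9-C3 drops to a single bond. C4-N5, a triple bond as drawn, is a double bond in the product. The product `CNC(=O)[C@H:3]1[CH2:9][C:4](C(F)(F)F)=[N:5][N:1]1C` is a five-membered ring of three carbons and two nitrogens, with no formal charges. In it C3 bears the amide group, a hydrogen and N1, and is a stereocentre drawn with one configuration. C9 is a ring methylene, C4 bears the trifluoromethyl group, and N1 bears its methyl group on three single bonds. Both barriers are electronic energies in the gas phase, counted from the complex of the two partners, on geometries from B3LYP-D3(BJ)/def2-SVP. From the separated molecules this step's barrier at M06-2X/def2-TZVP reads 3.9 kcal/mol; they first bind to a complex 5.8 kcal/mol below them, and from that complex the barriers here are counted. This step's barrier reads 9.7 kcal/mol at M06-2X/def2-TZVP and 8.6 kcal/mol at ωB97M-V/def2-TZVP, a move by -1.1 kcal/mol. Eight of ten of the 285 steps of its class computed alike show a move between -1.4 kcal/mol and -0.5 kcal/mol, with a median of -1.0 kcal/mol: this step lies inside that span. In eight of ten or more of these steps the class's median, added to the barrier at M06-2X/def2-TZVP, gave the barrier at ωB97M-V/def2-TZVP to within 0.5 kcal/mol: on a next step of the class computed alike allow for that much. This step's own sum, 8.7 kcal/mol, misses its barrier at ωB97M-V/def2-TZVP by 0.1 kcal/mol: within the allowance; without the median added the miss is 1.1 kcal/mol; this step is one of the 285 steps counted.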